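`[H]/N=C(NC)/[C:3](=[N:8]\[H])[CH:4]=O`

The bonds C4-N8, to be made, and C3-C4, to be broken, belong to `[H]/N=C(NC)/[C:3](=[N:8]\[H])[CH:4]=O>>[H]/N=C(NC)/[C-:3]=[NH+:8]/[CH:4]=O`. The steps of one class all share one pattern of changing bonds between the same elements; in this step a carbon-nitrogen bond forms and a carbon-carbon bond breaks; the members are steps that start from one molecule, taken from two public data sets and computed anew. Of a structure only the changing bonds, and which of them have an atom in common, decide on membership; 10 non-hydrogen atoms is the largest member's size.

What is the reactant? It is an open chain of eight non-hydrogen atoms, with no ring. C3 has three neighbours: C4 of a formyl group, N8 through a double bond, and an unlabelled carbon. N8 bears one hydrogen. The unlabelled carbon holds a doubly bonded nitrogen with one hydrogen of its own and a methylamino group. No atom of the reactant bears a formal charge.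

Which atoms take part? The reacting atoms are C3, C4 and N8: the formyl carbon C4 parts from C3 and joins N8. At the saddle point these reacting atoms form a ring of three atoms.

What is new in the product? The new bond C4-N8 places the formyl group on N8, which now has a formal positive charge. C3 bears a formal negative charge and has two neighbours, N8 and the unlabelled carbon. The two formal charges stand on bonded atoms.

Electronic energies in the gas phase, barriers from the minimum at the reactant end of the path; both levels on geometries from B3LYP-D3(BJ)/def2-SVP.

This step's barrier is 59.0 kcal/mol at B3LYP-D3(BJ)/def2-SVP and 57.5 kcal/mol at ωB97M-V/def2-TZVP: it moves by -1.5 kcal/mol. That move has a median of -1.9 kcal/mol in its class (297 steps computed alike) and runs from -5.2 kcal/mol to +5.7 kcal/mol in eight of ten: this step lies inside that span. Here the allowance outweighs the class's median move, -1.9 kcal/mol; what carries over to a next step computed alike is the barrier at B3LYP-D3(BJ)/def2-SVP plus the class's median, with an allowance of 7.6 kcal/mol, as an estimate of the barrier at ωB97M-V/def2-TZVP: eight of ten or more of the counted steps lay inside. Left as it stands, this step's 59.0 kcal/mol at B3LYP-D3(BJ)/def2-SVP lies 1.5 kcal/mol from its barrier at ωB97M-V/def2-TZVP; with the median added the sum reads 57.1 kcal/mol and misses by 0.4 kcal/mol: within the allowance. This step is one of the 297 steps counted.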